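`CC(C)O[C@@H:7]1[CH2:8][CH:9]=[N:6]1`

Four bonds to track: C8-C7, C8-C9, N6-C7 and C9-N6, all in `CC(C)O[C@@H:7]1[CH2:8][CH:9]=[N:6]1>>CC(C)O/[CH:7]=[N:6]/[CH:9]=[CH2:8]`. I start on the left. The ring has four atoms: N6, C7, C8 and C9. C7 carries the isopropoxy group through its oxygen, and one hydrogen. C8 is a methylene. C9 carries one hydrogen and is doubly bonded to N6. N6 carries no hydrogen.

Now the right side. There is no ring here. The chain runs from the oxygen to C7, on to N6, on to C9, and ends at C8. C7 and N6 share a double bond. C9 and C8 share another. C9-N6 stands between them as a single bond.

So I do the bookkeeping. C8-C7 breaks, and the ring opens. N6-C7 rises to a double bond. C8-C9 rises to a double bond. C9-N6 drops to a single bond. Every ring bond is on my list. One breaks and three change order. C7 keeps its one hydrogen, C9 keeps its one, C8 keeps its two. The isopropoxy group stays on C7 on both sides.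

The step drawn here, read from left to right, is a four-electron ring opening of a 1-azetine.

That settles what has to change. The rest needs numbers. I fix my conventions now: what follows is electronic energy at B3LYP-D3(BJ)/def2-SVP in the gas phase wherever nothing else is named, with each barrier counted from the minimum at the reactant end of the path. For the bonds, the bond orders are of Wiberg's kind, in the IAO basis and the charges are IAO charges.

I pick C8-C7 as my gauge. It is the one bond that breaks. How long is it on the climb?

26% into the stretch of the path in which the bonds change, the electronic energy at B3LYP-D3(BJ)/def2-SVP in the gas phase stands at 15.9 kcal/mol above the minimum at the reactant end of the path; C8-C7 is 1.90 Å long (bond order 0.74).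

Where does the transition state lie? The transition state lies at 42% of the stretch of the path in which the bonds change. And how does that place read by the bonds? Judged by how far the bond changes have come, the transition state is central. What is the shape of the whole path? The path runs in one stage.

How high is the saddle point? The climb comes out as a 19.4 kcal/mol barrier in electronic energy above the minimum at the reactant end of the path at B3LYP-D3(BJ)/def2-SVP in the gas phase. Beside it stands a 22.1 kcal/mol barrier in electronic energy above the minimum at the reactant end of the path at ωB97M-V/def2-TZVP//B3LYP-D3(BJ)/def2-SVP in the gas phase.

Then I return to C8-C7 on the far side of the saddle point.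

51% into the stretch of the path in which the bonds change, the electronic energy at B3LYP-D3(BJ)/def2-SVP in the gas phase stands at 18.2 kcal/mol above the minimum at the reactant end of the path; C8-C7 is 2.12 Å long (bond order 0.42). The point at 51% of that stretch is not the path's end: its energy stands 38.8 kcal/mol above the minimum at the product end of the path. The step has a reaction energy in electronic energy between the minima at the two ends of the path at B3LYP-D3(BJ)/def2-SVP in the gas phase that comes to -20.6 kcal/mol.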